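Here is the problem as it is set. We have the step `C/[C:5](=[N:3]/[C:2](=O)[N:7](C)C)[CH:8]=[CH2:4]>>C[C:5]1([N:3]=[C:2]=O)[CH2:4][CH:8]1[N:7](C)C`, in which an open chain becomes a cyclopropane that carries an isocyanate group and a dimethylamino group. How high is the barrier, and which of the two forming bonds, N7-C8 or C5-C4, is further along at the transition state? On the convention for the answer: barriers are counted from the reactant as the data set optimised it on its own; unless something else is named they are given in electronic energy, in the gas phase, at B3LYP-D3/TZVP. Bond orders and charges are ours, at B3LYP-D3(BJ)/def2-SVP on the geometries of the RGD1 data set; the energies are that set's own, at B3LYP-D3/TZVP; the set assigned the saddle point to this reaction with a trained classifier, and it reports no path followed from it at a DFT level.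

Let us read the structures. In the reactant, N7 is the dimethylamino nitrogen and it is bonded to the carbonyl carbon C2. C2 is bonded to N3, and N3 is doubly bonded to C5, which bears a methyl group and the vinyl group made of C8 and C4. In the product, N7 sits on C8, and C5, C4 and C8 make up the cyclopropane. So three bonds are made or lost: N7-C8 forms, C5-C4 forms, and N7-C2 breaks. N3 stays on C5, and the isocyanate group hangs from the cyclopropane there. The reacting atoms N7, C2, N3, C5, C4 and C8 form a ring of six atoms at the saddle point.

What would one say from the drawings alone? The forecaster reasoned that a cyclopropane would have to be organised and an amide-type bond broken in one motion. It reasoned that the cost should therefore lie above ordinary pericyclic values. For the geometry, the forecaster expected the ring-closing carbon-carbon contact to be still long, since it thought that closure of a cyclopropane comes slowly. The forecaster also expected the amide-type bond from N7 to the carbonyl carbon to be stretched considerably beyond its usual length.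

Now the energy. For this step the calculation gives a 52.8 kcal/mol barrier in electronic energy at B3LYP-D3/TZVP in the gas phase (above the reactant as the data set optimised it on its own). On the barrier: the blind forecast of 42.0 kcal/mol for the barrier in electronic energy at B3LYP-D3/TZVP in the gas phase (above the reactant as the data set optimised it on its own) lies 10.8 kcal/mol under the calculated value. For the balance between the two sides the calculation gives a reaction energy in electronic energy at B3LYP-D3/TZVP in the gas phase (between the molecules of the two sides, each as the data set optimised it on its own) that comes to 13.8 kcal/mol. Going the other way, it gives a reverse barrier in electronic energy at B3LYP-D3/TZVP in the gas phase (above the product as the data set optimised it on its own) that comes to 39.0 kcal/mol.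

Next the geometry at the saddle point, where the calculation places C5-C4 at 2.25 Å and N7-C8 at 1.65 Å and N7-C2 at 1.62 Å at the transition state. On the ring-closing distance: the forecast of 2.15 Å for C5-C4 is 0.10 Å shorter than the calculated value and counts as a hit. On the breaking bond: the forecast of 1.85 Å for N7-C2 is 0.23 Å longer than the calculated value.

How far has each bond come? We need a common measure for that: the charges are IAO charges and the bond orders are of Wiberg's kind, in the IAO basis, at B3LYP-D3(BJ)/def2-SVP on the data set's geometries. For the two forming bonds the calculation finds that the bond order of C5-C4 at the transition state, 0.33, is smaller than that of N7-C8, 0.69. As shares of the change between the reactant and the product: N7-C8 has made 68% of its change in bond order at the transition state, and C5-C4 has made 34% of its change in bond order. For the breaking bond, N7-C2 has made 40% of its change in bond order. Over the three, the three forming and breaking bonds have made 47% of their change in bond order on average, and this is a central transition state.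

One more look, at where the charge sits while the ring has to close. The calculation gives C4 with a charge of -0.53 e at the transition state and C5 with a charge of 0.19 e. That answers both things we were asked.

In short: a barrier of 52.8 kcal/mol in electronic energy at B3LYP-D3/TZVP in the gas phase (above the reactant as the data set optimised it on its own); N7-C8 further along than C5-C4 at the transition state.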